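Which bonds have to be made and broken in `C[C:3](=[O:5])[C:2](c1ccccn1)=[C:8]=[O:7].CO[C:4]#[CH:10]>>CO[c:4]1[o:5][c:3](C)[c:2](-c2ccccn2)[c:8](=[O:7])[cH:10]1`? Two bonds form, O5-C4 and C8-C10, and the ring of the product closes with them: O5, C3, C2, C8, C10 and C4 make six ring atoms. No bond breaks. O5-C3 drops to a single bond, C2-C8 drops to a single bond, C3-C2 rises to a double bond, and the triple bond C4-C10 drops to a double bond. The pyridine ring stays on C2, the methyl group on C3 and the methoxy group on C4. The step drawn here, read from left to right, is a [4+2] cycloaddition of an alpha-oxoketene with an alkyne to a 4H-pyran-4-one.

What is open for you now? How high is the barrier of this step, what is its reaction energy, and how far do both numbers differ from one level of theory to the next? The saddle point and the minima on both sides were optimised at B3LYP-D3(BJ)/def2-SVP, in the gas phase; every other level you meet below is a single point on those geometries. Barriers are counted from the separated molecules; unless something else is named they are given in electronic energy, in the gas phase, at B3LYP-D3(BJ)/def2-SVP.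

Start with the level of the geometry itself. What does it give? The calculation finds a barrier in electronic energy above the separated molecules at B3LYP-D3(BJ)/def2-SVP in the gas phase that comes to 8.5 kcal/mol. Beside it stands a reaction energy in electronic energy between the separate, relaxed molecules of the two sides at B3LYP-D3(BJ)/def2-SVP in the gas phase that comes to -74.2 kcal/mol.

Now take the dispersion term away. What remains at B3LYP/def2-SVP? You get a barrier in electronic energy above the separated molecules at B3LYP/def2-SVP//B3LYP-D3(BJ)/def2-SVP in the gas phase that comes to 14.8 kcal/mol. Next to it stands a reaction energy in electronic energy between the separate, relaxed molecules of the two sides at B3LYP/def2-SVP//B3LYP-D3(BJ)/def2-SVP in the gas phase that comes to -67.6 kcal/mol. At B3LYP-D3(BJ)/def2-SVP, in electronic energy, the D3(BJ) dispersion term lowers the barrier, counted from the separated molecules, by 6.3 kcal/mol.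

Three further levels remain, one functional with three basis sets. Take M06-2X/6-31G(d). How high is the barrier there? On those geometries you get a barrier in electronic energy above the separated molecules at M06-2X/6-31G(d)//B3LYP-D3(BJ)/def2-SVP in the gas phase that comes to 10.6 kcal/mol. Beside it stands a reaction energy in electronic energy between the separate, relaxed molecules of the two sides at M06-2X/6-31G(d)//B3LYP-D3(BJ)/def2-SVP in the gas phase that comes to -76.7 kcal/mol. Set against B3LYP-D3(BJ)/def2-SVP, M06-2X/6-31G(d)//B3LYP-D3(BJ)/def2-SVP raises the barrier, counted from the separated molecules, by 2.1 kcal/mol, both in electronic energy in the gas phase.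

Next in line is M06-2X/6-311+G(d,p). What do you find this time? On the same geometries you find a barrier in electronic energy above the separated molecules at M06-2X/6-311+G(d,p)//B3LYP-D3(BJ)/def2-SVP in the gas phase that comes to 12.9 kcal/mol. Alongside stands a reaction energy in electronic energy between the separate, relaxed molecules of the two sides at M06-2X/6-311+G(d,p)//B3LYP-D3(BJ)/def2-SVP in the gas phase that comes to -68.7 kcal/mol. Set against B3LYP-D3(BJ)/def2-SVP, M06-2X/6-311+G(d,p)//B3LYP-D3(BJ)/def2-SVP raises the barrier, counted from the separated molecules, by 4.4 kcal/mol, both in electronic energy in the gas phase.

That leaves M06-2X/def2-TZVP. What do you read there? You have a barrier in electronic energy above the separated molecules at M06-2X/def2-TZVP//B3LYP-D3(BJ)/def2-SVP in the gas phase that comes to 14.5 kcal/mol. With it comes a reaction energy in electronic energy between the separate, relaxed molecules of the two sides at M06-2X/def2-TZVP//B3LYP-D3(BJ)/def2-SVP in the gas phase that comes to -69.0 kcal/mol. Set against B3LYP-D3(BJ)/def2-SVP, M06-2X/def2-TZVP//B3LYP-D3(BJ)/def2-SVP raises the barrier, counted from the separated molecules, by 5.9 kcal/mol, both in electronic energy in the gas phase.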